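`O=S(=O)(c1ccccc1)[N:8]=[N+:4]=[N-:2].N#C/[CH:5]=[CH:1]/C#N>>N#C[C@@H:5]1[N:8](S(=O)(=O)c2ccccc2)[N:4]=[N:2][C@H:1]1C#N`

`CSc1ccc([N:8]=[N+:4]=[N-:2])cc1.N#C/[CH:5]=[CH:1]/C#N>>CSc1ccc([N:8]2[N:4]=[N:2][C@H:1](C#N)[C@H:5]2C#N)cc1`

One class holds both reactions shown: taken from left to right as drawn, either one is a 1,3-dipolar cycloaddition of an azide to an alkene.

Same in both: the alkene on the left-hand side, C5 and C1 joined by a double bond, one cyano group on each of the two carbons. Its partner on that side is an azide, a chain of three nitrogens running N8, N4, N2, with formal charges on N4 and N2. The right-hand side is one molecule, and every atom from the left stands in it. Its new feature is a ring of five atoms, running N8, N4, N2, C1, C5 and back to N8.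

New on the right: the N8-C5 bond and the N2-C1 bond, so two bonds form. C5-C1 drops to a single bond. As drawn, N8-N4 drops to a single bond as well. The formal charges are gone.

The one changed group is the one on N8. In the phenylsulfonyl member, sulfur of the phenylsulfonyl group is bonded to N8. In the 4-(methylthio)phenyl member, a carbon of the benzene ring is bonded to N8, and the methylthio group sits at the para position of that ring, away from N8. On the left, the group sits on the end nitrogen of the azide. On the right, it sits on the ring nitrogen N8. On each side, then, it stands directly on an atom whose bonds change.

One definition serves both members: right-hand side less left-hand side, taken between the separate, relaxed molecules of the two sides; the level B3LYP-D3(BJ)/def2-SVP and electronic energy are common to the four reaction energies; the structures of reactants and products were optimised once, in the gas phase, and both media use them; a difference of 1.0 kcal/mol or less is too close to call; above that, the lower reaction energy is the more negative or less positive one.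

In the gas phase the reaction energy of the phenylsulfonyl member is -14.9 kcal/mol and that of the 4-(methylthio)phenyl member -16.1 kcal/mol: a difference of 1.2 kcal/mol, and the 4-(methylthio)phenyl member lies lower.

Taken in a conductor-like polarizable continuum model of acetonitrile, the reaction energy is -13.9 kcal/mol in the phenylsulfonyl member's case and -16.9 kcal/mol in the 4-(methylthio)phenyl member's; the difference comes to 3.0 kcal/mol, and the lower value belongs to the 4-(methylthio)phenyl member.

Subtracting the phenylsulfonyl member's reaction energy from the 4-(methylthio)phenyl member's gives the energy of a formal exchange: the 4-(methylthio)phenyl member's reaction forwards, the phenylsulfonyl member's backwards.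

As the medium changes, the phenylsulfonyl member's reaction energy shifts by +1.0 kcal/mol, the 4-(methylthio)phenyl member's by -0.8 kcal/mol; the difference reads -1.2 kcal/mol in the gas phase and -3.0 kcal/mol in the conductor-like model of acetonitrile and so changes by 1.8 kcal/mol.

The count for this class covers 837 pairs built from 758 reactions: a pair's difference changes by a median of 0.5 kcal/mol, against 1.0 kcal/mol for a reaction energy alone, both as sizes; in eight pairs out of ten the change is 1.3 kcal/mol or less; a lower member is named in the gas phase in 574 pairs; in the conductor-like model of acetonitrile that member stays lower in 505, gives way in 8, and the call is too close in 61; this pair was itself counted for the class.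

If a further pair from the class is to be judged, estimate the difference in the conductor-like model of acetonitrile by the one in the gas phase; eight times out of ten the two lie within 1.3 kcal/mol; the lower member stays the lower in 505 of 574 pairs that can be ranked; one reaction energy alone shifts by 1.0 kcal/mol in the median, at least double the 0.5 kcal/mol of a difference; what is measured is the change of medium, not the error of the continuum model.

This pair: a change of 1.8 kcal/mol in the difference, outside the 1.3 kcal/mol that covers eight pairs in ten; the 4-(methylthio)phenyl member stays the lower member, in the gas phase and in the conductor-like model of acetonitrile.

How often such an estimate holds was counted on some computed cases of the class; for further cases it may hold less often.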